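How high is the barrier for this four-atom exchange, and what does its transition state look like?

Let us begin with what the forecaster had in hand. It could see the two structures, the bonds that change, the level, the medium and what was being asked. It could see no number of the calculation, neither an energy nor a length. Those structures are where we start too. Partner A is `[CH2:8]=[O:5]`, which bears O5 and C8, and partner B is `C#[C:3][O:9]C(C)=O`, which bears C3 and O9. Read the drawings and the change is plain: O5-C3 and C8-O9 form, O9-C3 breaks, and C8-O5 drops to a single bond. The triple bond is drawn on both sides of the reaction. At the transition state the reacting atoms O5, C8, O9 and C3 form a ring of four atoms. Two terms need fixing for what comes: by bond order is meant the Wiberg bond order in the IAO basis, by charge the IAO charge, at B3LYP-D3(BJ)/def2-SVP.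

Now the forecast. The forecaster reasoned that a cyclic exchange of four atoms would have no favourable orbital pathway as a purely neutral process. It reasoned that the step would have to borrow polar character. O9 should be a good leaving group, and C3, the forecaster mistakenly thought, should be left resembling an oxygen-stabilised cation; in fact C3 is an alkyne carbon whose only oxygen is the departing O9. O5 was expected to act as a nucleophile, and C8 should be a good electrophile for the departing group. The forecaster pictured a tight and polarised ring with both new bonds partly made. The forecaster reasoned that no solvent would be there to stabilise the charge separation, and it expected the barrier to pay for that. The ester leaving group and the oxygen stabilisation mistakenly assumed for C3 were still expected to give the barrier some relief.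

The forecaster expected the two new bonds to be unequal at the transition state. It reasoned that C3 should become electrophilic as O9 left, and that O5-C3 should therefore form first and be the shorter. C8-O9 was expected to lag and stay the longer. The forecaster judged bond making and bond breaking to be both roughly midway, and it concluded that the transition state would be central.

Now to the calculation, and to the energy. Barriers are counted from the complex of the two partners; unless something else is named they are given in electronic energy, in the gas phase, at ωB97M-V/def2-TZVP//B3LYP-D3(BJ)/def2-SVP. Begin with the cost of shape: each partner is bent into its transition-state geometry, and the two bent partners then interact. The electronic distortion energy of partner B at B3LYP-D3(BJ)/def2-SVP in the gas phase, 37.4 kcal/mol, is larger than that of partner A, 13.4 kcal/mol. Next comes an electronic interaction energy of 5.0 kcal/mol between the two distorted partners at the transition state at B3LYP-D3(BJ)/def2-SVP in the gas phase. For the height that the question asks about, the barrier in electronic energy above the complex of the two partners in the gas phase, always with the saddle point and the minima on both sides as optimised at B3LYP-D3(BJ)/def2-SVP, comes to 58.0 kcal/mol at B3LYP-D3(BJ)/def2-SVP, 60.6 kcal/mol at M06-2X/def2-TZVP and 59.7 kcal/mol at ωB97M-V/def2-TZVP. The blind forecast of 42.0 kcal/mol for the barrier in electronic energy above the complex of the two partners at ωB97M-V/def2-TZVP//B3LYP-D3(BJ)/def2-SVP in the gas phase lies 17.7 kcal/mol under the calculated value. On the far side of the saddle point stands a -19.5 kcal/mol reaction energy in electronic energy between the minima at the two ends of the path at ωB97M-V/def2-TZVP//B3LYP-D3(BJ)/def2-SVP in the gas phase. Among the frontier orbitals of the partners, the gap from the HOMO of partner A to the LUMO of partner B at B3LYP-D3(BJ)/def2-SVP, 6.6 eV, is larger than the gap from the HOMO of partner B to the LUMO of partner A at B3LYP-D3(BJ)/def2-SVP, 6.1 eV.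

Next comes the geometry, one bond at a time. The optimised saddle point has C8-O9 at 1.72 Å at the transition state. The forecast of 1.95 Å for C8-O9 is 0.23 Å longer than the calculated value. The destination of this bond is C8-O9 at 1.40 Å at the product end of the path. For the other new bond the structure has O5-C3 at 1.63 Å at the transition state. The forecast of 1.85 Å for O5-C3 is 0.22 Å longer than the calculated value. The destination of that bond is O5-C3 at 1.30 Å at the product end of the path. Side by side, O5-C3 at the transition state, 1.63 Å, is shorter than C8-O9, 1.72 Å. The bond that breaks starts from O9-C3 at 1.31 Å at the reactant end of the path and stands at O9-C3 at 1.48 Å at the transition state.

Lengths give the distances, and bond orders give the state of each link. At the saddle point the calculation has a bond order of 0.54 for C8-O9, a bond order of 0.59 for O5-C3 and a bond order of 0.78 for O9-C3. The old carbonyl link comes with a bond order of 1.21 for C8-O5. Measured as progress, C8-O9 has covered 56% of the way to its product bond order, and O5-C3 has covered 52% of the way to its product bond order. For the bond that breaks, O9-C3 has covered 31% of the way to its product bond order. The three forming and breaking bonds have made 46% of their change in bond order on average. Along the path the bonds change in one stage, and along the path C8-O9 and O5-C3 change together. As to the look of the saddle point, the blind forecast that the transition state would be central holds: the saddle point is central.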